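A: The ring of `C[C:1]1=[C:9](C)[C@H:8](OC(F)(F)F)[C:5]1=O` has four atoms: C1 carries a methyl group, C9 carries a methyl group, C8 carries a hydrogen and a trifluoromethoxy group, and C5 is the carbonyl carbon.

B: And what stands on the other side of the arrow?

A: The whole step is drawn as `C[C:1]1=[C:9](C)[C@H:8](OC(F)(F)F)[C:5]1=O>>C[C:1](/[C:9](C)=[CH:8]\OC(F)(F)F)=[C:5]=O`.

B: Which bonds change, going by the drawing alone?

A: C5-C8 breaks. C5-C1 rises to a double bond, C9-C8 rises to a double bond, and C1-C9 drops to a single bond. The product has no ring. The oxygen stays on C5, and the trifluoromethoxy group stays on C8.

B: What name does the step carry?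

A: The step drawn here, read from left to right, is an electrocyclic ring opening of a cyclobutenone to a vinylketene.

B: Where do the structures of the calculation come from?

A: The saddle point and the minima on both sides were optimised at B3LYP-D3(BJ)/def2-SVP. Every other level here is a single point on those geometries.

B: Then two things are open. How high is the saddle point at the level of the geometry? And what do the other two levels give for the same saddle point?

A: What follows is electronic energy at B3LYP-D3(BJ)/def2-SVP in the gas phase wherever nothing else is named, with each barrier counted from the reactant at its lowest located minimum. For this saddle point the calculation finds a barrier in electronic energy above the reactant at its lowest located minimum at B3LYP-D3(BJ)/def2-SVP in the gas phase that comes to 35.1 kcal/mol.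

B: And the next level along?

A: The same structures carry a barrier in electronic energy above the reactant at its lowest located minimum at PBE0-D3(BJ)/def2-SVP//B3LYP-D3(BJ)/def2-SVP in the gas phase that comes to 38.4 kcal/mol.

B: The last one?

A: The third level assigns the step a barrier in electronic energy above the reactant at its lowest located minimum at ωB97X-D/6-311+G(d,p)//B3LYP-D3(BJ)/def2-SVP in the gas phase that comes to 39.1 kcal/mol.

B: Now the two ends of the step, `CC1=C(C)[C@H](OC(F)(F)F)C1=O` and `CC(=C=O)/C(C)=C\OC(F)(F)F`. What lies between them at each level?

A: The calculation assigns the step a 3.2 kcal/mol reaction energy in electronic energy between the separate, relaxed molecules of the two sides at B3LYP-D3(BJ)/def2-SVP in the gas phase. The second entry is an 8.0 kcal/mol reaction energy in electronic energy between the separate, relaxed molecules of the two sides at PBE0-D3(BJ)/def2-SVP//B3LYP-D3(BJ)/def2-SVP in the gas phase. Beside those stands a 7.4 kcal/mol reaction energy in electronic energy between the separate, relaxed molecules of the two sides at ωB97X-D/6-311+G(d,p)//B3LYP-D3(BJ)/def2-SVP in the gas phase.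

B: Back to the saddle point. How large is each shift against the level of the geometry, taken in the same order?

A: Going from B3LYP-D3(BJ)/def2-SVP to PBE0-D3(BJ)/def2-SVP//B3LYP-D3(BJ)/def2-SVP, in electronic energy in the gas phase, raises the barrier, counted from the reactant at its lowest located minimum, by 3.3 kcal/mol.

B: And for the third level?

A: Going from B3LYP-D3(BJ)/def2-SVP to ωB97X-D/6-311+G(d,p)//B3LYP-D3(BJ)/def2-SVP, in electronic energy in the gas phase, raises the barrier, counted from the reactant at its lowest located minimum, by 4.1 kcal/mol.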